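`CC(=O)[CH:2]=[N+:5]=[N-:3].C[Si](C)(C)OC[C:9]#[CH:1]`

Five atoms make up the ring in which the bonds change: C2, N5, N3, C1 and C9. The reaction as drawn is `CC(=O)[CH:2]=[N+:5]=[N-:3].C[Si](C)(C)OC[C:9]#[CH:1]>>CC(=O)[C@@H:2]1[N:5]=[N:3][CH:1]=[C:9]1CO[Si](C)(C)C`. The step drawn here, read from left to right, is a 1,3-dipolar cycloaddition of a diazo compound to an alkyne. Partner A is `CC(=O)[CH:2]=[N+:5]=[N-:3]`, which bears C2, N3 and N5, and partner B is `[CH:1]#[C:9]CO[Si](C)(C)C`, which bears C1 and C9.

Reading the drawing, two bonds have to form, C2-C9 and N3-C1, and these close the ring. C2-N5 drops to a single bond, and C9-C1 goes from a triple to a double bond. C2 carries the acetyl group and one hydrogen. C9 carries a methylene group with the trimethylsilyl ether on it, while C1 carries only hydrogen. The two ends of the new ring therefore look quite different, and some questions are open. Does one new bond run ahead of the other? Where on the way to the product does the transition state lie? Which partner gives electrons? What does it cost to bend each partner into shape? How high is the climb, and where does the step end?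

The saddle point has C2-C9 at 2.28 Å and N3-C1 at 2.19 Å at the transition state. The finished ring has C2-C9 at 1.50 Å at the product end of the path and N3-C1 at 1.42 Å. The bond orders are of Wiberg's kind, in the IAO basis and the charges are IAO charges, at B3LYP-D3(BJ)/def2-SVP. The bond order of C2-C9 at the transition state, 0.29, and that of N3-C1, 0.32, are about the same. The two forming bonds have made 28% of their change in bond order on average at the transition state, and the saddle point is early. Along the path C2-C9 and N3-C1 change together, and along the path the bonds change in one stage.

Now the electrons. The frontier orbitals offer two routes: the gap from the HOMO of partner B to the LUMO of partner A at B3LYP-D3(BJ)/def2-SVP, 5.2 eV, is smaller than the gap from the HOMO of partner A to the LUMO of partner B at B3LYP-D3(BJ)/def2-SVP, 7.5 eV. Counting charge across the two partners, partner A has given up 0.04 e of charge at the transition state.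

Next, the cost of reaching that shape. Unless something else is named, an energy here is an electronic energy at ωB97M-V/def2-TZVP on geometries from B3LYP-D3(BJ)/def2-SVP in the gas phase and a barrier is counted from the complex of the two partners. For the bending, the electronic distortion energy of partner B at B3LYP-D3(BJ)/def2-SVP in the gas phase, 10.4 kcal/mol, is smaller than that of partner A, 21.8 kcal/mol. Bent into those shapes, the two partners then feel an electronic interaction energy of -20.9 kcal/mol between the two distorted partners at the transition state at B3LYP-D3(BJ)/def2-SVP in the gas phase.

For the climb itself, the calculation gives a 23.5 kcal/mol barrier at ωB97M-V/def2-TZVP//B3LYP-D3(BJ)/def2-SVP in the gas phase, in electronic energy, above the complex of the two partners. The step ends with a reaction energy of -44.6 kcal/mol at ωB97M-V/def2-TZVP//B3LYP-D3(BJ)/def2-SVP in the gas phase, in electronic energy, between the minima at the two ends of the path.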